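Two bonds to make in `C/[CH:5]=[CH:8]/[CH:7]=[CH2:6].CCOC(=O)C[CH:2]=[O:1]>>CCOC(=O)C[C@@H:2]1[CH2:6][CH:7]=[CH:8][C@@H:5](C)[O:1]1`: C6-C2 and C5-O1. The step drawn here, read from left to right, is a hetero-Diels-Alder reaction of a diene with a heterodienophile.

Reading the drawing: C2 is the aldehyde carbon of the molecule with the ester group, and O1 is its oxygen. C6 is the methylene end of the diene, and C5 is the end carrying the methyl group. C6-C2 closes one side and C5-O1 closes the other. The product holds a ring of six atoms, with O1 in it and the ester side chain on C2. In the same step C2-O1 drops to a single bond, C6-C7 drops to a single bond, C8-C5 drops to a single bond, and C7-C8 rises to a double bond.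

The saddle point and the minima on both sides were optimised at B3LYP-D3(BJ)/def2-SVP in the gas phase. The transition state is exo, with the reacting atoms in a ring of six atoms. Every other level here is a single point on those geometries. Open questions for later me: how high is the barrier at the geometry's own level? What do the other two levels give for this same saddle point?

Unless the sentence names something else, read every energy as electronic energy at B3LYP-D3(BJ)/def2-SVP in the gas phase and every barrier as measured from the separated molecules. For the geometry's own level, the calculation gives a barrier that comes to 18.5 kcal/mol in electronic energy above the separated molecules at B3LYP-D3(BJ)/def2-SVP in the gas phase. Single points with a different basis set on those geometries yield a barrier that comes to 17.5 kcal/mol in electronic energy above the separated molecules at B3LYP-D3(BJ)/6-31G(d)//B3LYP-D3(BJ)/def2-SVP in the gas phase. The third level differs in both functional and basis set, and its single points on those geometries yield a barrier that comes to 22.3 kcal/mol in electronic energy above the separated molecules at M06-2X/6-311+G(d,p)//B3LYP-D3(BJ)/def2-SVP in the gas phase.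

Now the product end of the step. The geometry's own level puts the step at a reaction energy that comes to -29.2 kcal/mol in electronic energy between the separate, relaxed molecules of the two sides at B3LYP-D3(BJ)/def2-SVP in the gas phase. Single points with the different basis set on those geometries return a reaction energy that comes to -29.3 kcal/mol in electronic energy between the separate, relaxed molecules of the two sides at B3LYP-D3(BJ)/6-31G(d)//B3LYP-D3(BJ)/def2-SVP in the gas phase. The third level returns a reaction energy that comes to -31.2 kcal/mol in electronic energy between the separate, relaxed molecules of the two sides at M06-2X/6-311+G(d,p)//B3LYP-D3(BJ)/def2-SVP in the gas phase.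

Back to the barrier: which way, and by how much, does the third level stand off from the geometry's own level? From B3LYP-D3(BJ)/def2-SVP to M06-2X/6-311+G(d,p)//B3LYP-D3(BJ)/def2-SVP the barrier, counted from the separated molecules, rises by 3.8 kcal/mol; both barriers are in electronic energy in the gas phase.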